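Which bonds change in the step `COC(OC)/[C:2](=[CH:9]/[CH-:7][N+:10]#[C:4]C)[CH3:8]>>COC(OC)[C:2](/[CH:9]=[CH:7]\[N:10]=[CH:4]\C)=[CH2:8]`, and what barrier does it carry? H8-C4 has to be made and H8-C8 has to be broken. As drawn, from left to right, this step is a [1,6] shift of hydrogen from a methyl group, cis to the dipole on the far carbon of the vinyl group, to the nitrile carbon of a C-vinyl nitrile ylide, giving a 2-azatriene. The reactant is neutral overall and has formal charges on two neighbouring atoms: plus on N10 and minus on C7. N10 is joined to C4 by a triple bond and to C7 by a single bond. C4 carries a methyl group. C7 is joined to C9 by a single bond, and C9 is joined to C2 by a double bond. C2 bears a dimethoxymethyl group and C8, the methyl carbon that holds H8. The product has no formal charges. C8-C2 rises to a double bond, and C8 is a methylene end in the product. C2-C9 drops to a single bond. C9-C7 rises to a double bond, drawn with C2 and N10 cis across it. The triple bond between N10 and C4 is drawn as a double bond in the product, with C7 and the methyl group on C4 trans across it. Every barrier is taken from the reactant at its lowest located minimum; the geometries are those optimised in the gas phase, and a solvent model enters by single-point energies on them; every barrier here is an electronic energy at B3LYP-D3(BJ)/def2-SVP. In the gas phase this step's barrier is 12.5 kcal/mol; in a conductor-like polarizable continuum model of acetonitrile it is 13.9 kcal/mol: the change of medium shifts the barrier by +1.4 kcal/mol. Looking at all 166 counted steps of this class, the shifts centre on a median of +1.2 kcal/mol, with eight of ten inside +0.8 kcal/mol to +1.5 kcal/mol; this step is one of the counted; it lies within that span. Turning to a further step of this class, the barrier in the conductor-like model of acetonitrile is estimated as the one in the gas phase plus 1.2 kcal/mol; the margin that goes with the estimate is 0.4 kcal/mol, the span's greatest distance from the median; the margin speaks of the shift alone and leaves open whether the continuum model is right. Taking this step as the case, 12.5 kcal/mol plus 1.2 kcal/mol is 13.7 kcal/mol, while the conductor-like model of acetonitrile gives 13.9 kcal/mol, a distance of 0.2 kcal/mol, inside the margin; the barrier in the gas phase, left as it is, lies 1.4 kcal/mol from the value computed in the conductor-like model of acetonitrile.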